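Two separate molecules stand on the reactant side: a linear chain of two nitrogens and one oxygen, and an allyl ester of acrylic acid with a terminal double bond beside its carbonyl group. The labelled reaction is `[N-:3]=[N+:5]=[O:1].C=CCOC(=O)[CH:8]=[CH2:6]>>C=CCOC(=O)[C@H:8]1[N:3]=[N:5][O:1][CH2:6]1`. In the product a five-membered ring has closed; O1-C6 forms and N3-C8 forms. To fix the names, partner A is `[N-:3]=[N+:5]=[O:1]`, which bears O1, N3 and N5, and partner B is `C=CCOC(=O)[CH:8]=[CH2:6]`, which bears C6 and C8. In the calculation the reactant end of the path is one complex in which the two partners lie side by side.

In e, and in the order reactant end of the path, transition state, product end, the labelled atoms bear these IAO charges, at B3LYP-D3(BJ)/def2-SVP: O1 -0.30, -0.26, -0.26; N5 0.48, 0.30, 0.10; N3 -0.18, -0.15, -0.16; C6 -0.23, -0.18, -0.09; C8 -0.19, -0.19, -0.10.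

N5 is the middle atom of the three-atom chain, drawn with a formal positive charge between the terminal nitrogen and the oxygen, and among the labelled atoms N5 has become more negative by 0.18 e on the way to the transition state, more than any other. For the acrylate, ester group and allyl chain included, the computed count is that partner B as a whole bears a net charge of +0.11 e at the transition state: it has given up that much negative charge to the other partner.

Once more in the order reactant end of the path, transition state, product end, the bonds that change have these Wiberg orders (IAO basis, at B3LYP-D3(BJ)/def2-SVP): O1-C6 0.00, 0.40, 0.92; N3-C8 0.00, 0.41, 0.96; O1-N5 1.54, 1.38, 1.06; C6-C8 1.92, 1.45, 1.00; N3-N5 2.37, 2.11, 1.90.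

A synchronicity of 1 would mean that the bonds that form or break (O1-C6 and N3-C8) have all gone through the same share of their change in bond order at the transition state; it is 1.00, and the bonds that only change their order are not counted in it.

O1-C6 and N3-C8 make up 52% and 48% of the stretching of the two forming bonds in the transition state's imaginary mode (462i cm-1): about even shares.

N5 stays bonded to both of its neighbours in the ring, with the double bond to nitrogen still drawn there. Reactant end of the path, transition state, product end: in that order, the sum of the Wiberg orders of the changing bonds that end at one atom: N5 (O1-N5 and N3-N5): 3.91, 3.49, 2.96, the transition state's neither the lowest nor the highest of the three by as much as 0.10.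

For closing the ring onto the acrylate double bond the calculation gives a barrier in electronic energy above the separated molecules at ωB97M-V/def2-TZVP//B3LYP-D3(BJ)/def2-SVP in the gas phase that comes to 27.2 kcal/mol.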